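`CC(=O)c1ccc(-c2cc[c:1](-[c:7]3[n:4][o:2][c:8](=O)[o:6]3)s2)cc1`

Notes for later, starting at the reactant end of the path, with every atom where the drawing has it. The molecule is a chain of three rings. A benzene ring carries an acetyl group and is linked to a thiophene ring. That thiophene ring is linked in turn to a third ring, a five-membered one with two oxygens, one nitrogen and two carbons. The link runs from C1 on the thiophene to C7 on the third ring. Going round the third ring from C7 gives N4, O2, C8, O6 and back to C7. C8 also carries a carbonyl oxygen of its own, outside the ring.

Written out, the step is `CC(=O)c1ccc(-c2cc[c:1](-[c:7]3[n:4][o:2][c:8](=O)[o:6]3)s2)cc1>>CC(=O)c1ccc(-c2cc[c:1]([N:4]=[C:7]=[O:6])s2)cc1.O=[C:8]=[O:2]`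

The step drawn here, read from left to right, is a loss of carbon dioxide from a dioxazolone to an isocyanate (the Lossen type).

Comparing the two sides bond by bond: C1-C7 breaks, N4-O2 breaks and C8-O6 breaks, while C1-N4 forms. So the thiophene carbon C1 trades C7 for N4 as its partner. The atoms N4, C7 and O6 remain in the isocyanate, and C8 goes off with O2 and its carbonyl oxygen as carbon dioxide. C7-O6 rises to a double bond. O2-C8 rises to a double bond too. The acetyl group and the benzene ring look the same on both sides of the arrow.

Now the path itself. Here the level is B3LYP-D3(BJ)/def2-SVP in the gas phase, energies are told in electronic energy and a barrier is measured from the minimum at the reactant end of the path, save where something else is named. Also, the bond orders are of Wiberg's kind, in the IAO basis.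

On the computed path, look at the ring bonds N4-O2 and C8-O6: at 24% of the stretch of the path in which the bonds change, the electronic energy at B3LYP-D3(BJ)/def2-SVP in the gas phase is 37.2 kcal/mol above the minimum at the reactant end of the path, with C1-N4 at 2.20 Å (bond order 0.10), C1-C7 at 1.49 Å (0.95), N4-O2 at 1.80 Å (0.56), C8-O6 at 1.91 Å (0.39).

Where does the transition state lie? The transition state lies at 33% of the stretch of the path in which the bonds change.

How high is that saddle point? The calculation gives a barrier of 39.9 kcal/mol in electronic energy above the minimum at the reactant end of the path at B3LYP-D3(BJ)/def2-SVP in the gas phase, set beside a barrier of 43.5 kcal/mol in electronic energy above the minimum at the reactant end of the path at ωB97M-V/def2-TZVP//B3LYP-D3(BJ)/def2-SVP in the gas phase.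

How far have the four bonds got at that saddle point? At the transition state the four forming and breaking bonds stand, on average, at 44% of their change in bond order; under 40% counts as early and over 60% as late, so it is central; the per cent of the stretch measures something else, the place on the way.

Which has come further there, C1-C7 or the two ring bonds N4-O2 and C8-O6? N4-O2 is further along than C1-C7 at the transition state, and at the transition state, C8-O6 is further along than C1-C7.

Do the bonds change together or one after the other? Along the path N4-O2 changes before C1-N4, and along the path C1-C7 lags behind C8-O6.

Next look at C1, where C1-N4 and C1-C7 meet: at 50% of the stretch of the path in which the bonds change, the electronic energy at B3LYP-D3(BJ)/def2-SVP in the gas phase is 32.5 kcal/mol above the minimum at the reactant end of the path, with C1-N4 at 1.89 Å (bond order 0.45), C1-C7 at 1.53 Å (0.77), N4-O2 at 2.23 Å (0.08), C8-O6 at 2.28 Å (0.08).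

At 50% of that stretch the path is not yet at its end: the energy there lies 76.8 kcal/mol above the minimum at the product end of the path. The step as a whole has a reaction energy that comes to -44.3 kcal/mol in electronic energy between the minima at the two ends of the path at B3LYP-D3(BJ)/def2-SVP in the gas phase.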